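Notes to self on the ring expansion of `CN1C[C:4](=O)[N:9]2[NH:1][CH:7]12`. Bond bookkeeping: N1-C4 forms, C4-N9 breaks, N1-C7 breaks. In the drawn structures C7-N9 rises to a double bond.

What the drawing says about the reactant: N1, C7 and N9 make up a three-membered ring, and N9 is also the amide nitrogen bonded to the carbonyl carbon C4. C7 carries one hydrogen and is bonded to the ring nitrogen that bears the methyl group. A methylene group links that nitrogen to C4, so a five-membered ring shares the C7-N9 edge with the small ring. N1 carries one hydrogen.

What the drawing says about the product `CN1C[C:4](=O)[NH:1][N:9]=[CH:7]1`: one six-membered ring. C4 is still a carbonyl carbon, but its amide nitrogen is now N1, which keeps its hydrogen. N1 and N9 remain bonded, and N9 is doubly bonded to C7. In effect the acyl carbon C4 moves from N9 to N1 while the small ring opens at N1-C7. At the saddle point the reacting atoms N1, C4, N9 and C7 form a ring of four atoms.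

The saddle point and the minima on both sides of it were optimised at B3LYP-D3(BJ)/def2-SVP. Every other level below is a single point on those same geometries.

Questions to keep open. How high is the barrier for this step? How much does the number move when the level changes? What does the dispersion term do to it? How does the reaction energy respond to the same change of level?

Convention for these notes: energies are given in electronic energy at B3LYP-D3(BJ)/def2-SVP in the gas phase, unless something else is named, and a barrier is counted from the minimum at the reactant end of the path.

Shifts come ahead of the absolute values. Starting with the dispersion term, at B3LYP-D3(BJ)/def2-SVP, in electronic energy, the D3(BJ) dispersion term moves the barrier, counted from the minimum at the reactant end of the path, by 0.4 kcal/mol, which counts as about the same. Next, with a change of level, set against B3LYP-D3(BJ)/def2-SVP, M06-2X/def2-TZVP//B3LYP-D3(BJ)/def2-SVP raises the barrier, counted from the minimum at the reactant end of the path, by 2.9 kcal/mol, both in electronic energy in the gas phase. For the remaining level, set against B3LYP-D3(BJ)/def2-SVP, ωB97M-V/def2-TZVP//B3LYP-D3(BJ)/def2-SVP raises the barrier, counted from the minimum at the reactant end of the path, by 1.8 kcal/mol, both in electronic energy in the gas phase.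

Now the barriers themselves, in the same order of levels. At the geometry's own level the calculation gives a barrier in electronic energy above the minimum at the reactant end of the path at B3LYP-D3(BJ)/def2-SVP in the gas phase that comes to 37.2 kcal/mol. With the dispersion term left out it gives a barrier in electronic energy above the minimum at the reactant end of the path at B3LYP/def2-SVP//B3LYP-D3(BJ)/def2-SVP in the gas phase that comes to 36.8 kcal/mol. The next single point gives a barrier in electronic energy above the minimum at the reactant end of the path at M06-2X/def2-TZVP//B3LYP-D3(BJ)/def2-SVP in the gas phase that comes to 40.2 kcal/mol. The remaining one gives a barrier in electronic energy above the minimum at the reactant end of the path at ωB97M-V/def2-TZVP//B3LYP-D3(BJ)/def2-SVP in the gas phase that comes to 39.0 kcal/mol.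

Reaction energies get their own paragraph, same order again. The calculation gives a reaction energy in electronic energy between the minima at the two ends of the path at B3LYP-D3(BJ)/def2-SVP in the gas phase that comes to -43.1 kcal/mol. With the dispersion term left out it gives a reaction energy in electronic energy between the minima at the two ends of the path at B3LYP/def2-SVP//B3LYP-D3(BJ)/def2-SVP in the gas phase that comes to -43.0 kcal/mol. The next single point gives a reaction energy in electronic energy between the minima at the two ends of the path at M06-2X/def2-TZVP//B3LYP-D3(BJ)/def2-SVP in the gas phase that comes to -34.6 kcal/mol. The remaining one gives a reaction energy in electronic energy between the minima at the two ends of the path at ωB97M-V/def2-TZVP//B3LYP-D3(BJ)/def2-SVP in the gas phase that comes to -33.9 kcal/mol.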